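The ring of atoms in which the bonds change has four members at the saddle point of `COC[C@H:4]([OH:9])[CH3:7]>>COC[CH:4]=[O:9].[CH4:7]`: C4, O9, H9 and C7. The steps classed with this one are steps that start from one molecule, taken from two public data sets and computed anew; they share one pattern of bonds with it: a carbon-hydrogen bond forms, a carbon-carbon bond breaks, a hydrogen-oxygen bond breaks and a carbon-oxygen single bond becomes a double bond. The sorting looks at the changing bonds and at which of them share an atom, at nothing beyond in the molecule; the members hold up to 10 non-hydrogen atoms.

What is the starting molecule? `COC[C@@H](C)O` is a secondary alcohol and a methyl ether in one molecule.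

What sits at the reacting atoms? C4 is a stereocentre as drawn: it carries the hydroxyl oxygen O9, the methyl carbon C7, one hydrogen and a methoxymethyl group. O9 carries C4 and H9. C7 carries C4 and three hydrogens.

Which bonds change between these atoms? Two bonds break, O9-H9 and C4-C7. One bond forms, C7-H9, and C4-O9 rises to a double bond.

What is new in the products? One molecule becomes two. `COC[CH:4]=[O:9]` is methoxyacetaldehyde, in which C4 is an aldehyde carbon with O9 doubly bonded to it, and O9 bears no hydrogen. `[CH4:7]` is methane, in which C7 now bears the former H9 as its fourth hydrogen.

Both barriers count from the minimum at the reactant end of the path, at B3LYP-D3(BJ)/def2-SVP in the gas phase, with geometries and harmonic frequencies of that level; in this class one molecule passes through the saddle point. A barrier with zero-point energy is the electronic barrier plus the change in the energy that vibrations retain at absolute zero. In electronic energy the barrier is 88.1 kcal/mol, with zero-point energy 82.6 kcal/mol: this step's correction comes to -5.5 kcal/mol. Among 191 steps of this class the correction runs from -5.7 kcal/mol to -3.9 kcal/mol in four cases of five, with -4.9 kcal/mol as its median; the step told here lies inside that range. With only the electronic barrier of a further step in hand: take off 4.9 kcal/mol, keep 1.0 kcal/mol as margin; at least four of five counted steps lay inside. On this step the rule predicts 83.2 kcal/mol, the calculation finds 82.6 kcal/mol, 0.6 kcal/mol away, inside the margin.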